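Begin with the structures: `O=C1C([C:9](=O)[O-:6])=C(c2ccccc2)c2ccccc21.C=C[CH2:7][Br:8]>>C=C[CH2:7][O:6][C:9](=O)C1=C(c2ccccc2)c2ccccc2C1=O.[Br-:8]`. The substrate bears a negative charge on O6, one of the two oxygens of a carboxylate group whose carbon is C9. Its five-membered ring is fused to a benzene ring and contains a ketone and a carbon-carbon double bond. The carboxylate group stands on one end of that double bond, right next to the ketone carbon, and a phenyl group stands on the other end. In the allyl bromide, C7 is a methylene carbon bonded to Br8 on one side and to a carbon-carbon double bond on the other.

The change drawn is a substitution of halide by a carboxylate. As drawn, O6-C7 forms and C7-Br8 breaks. The product side has an ester group in place of the carboxylate, with bromide on its own. What distances separate C7 from O6 and Br8 at the saddle point?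

The optimised structure has lengths of 2.03 Å for O6-C7 and 2.49 Å for C7-Br8 in the transition state. For comparison, the two outer pictures give C7-Br8 measuring 1.98 Å at the path's reactant end and O6-C7 at 1.44 Å at the end of the path.

How much of each bond exists in the picture at the saddle point? Here, GFN2-xTB yielded charges and Wiberg bond orders. The computed values are a bond order of 0.31 for O6-C7 in the transition state and a bond order of 0.47 for C7-Br8. C9-O6 is drawn as a single bond on both sides of the reaction. The saddle point has a bond order of 1.38 for C9-O6.

Which partner gives up electrons? The drawing puts the negative charge on the substrate and, on the product side, on bromide. In the calculation, the substrate has given up charge at the saddle point, and the allyl bromide has taken up charge at the saddle point.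

How high is this step? For the answer, barriers count from the partners' complex, in gas-phase free energy (low modes treated after Grimme, at 298 K and 1 atm), save where noted. Behind both geometries and energies stands a neural network potential named OrbMol v2. The calculation gives this step a barrier of 18.3 kcal/mol. The path was followed from a single initial conformer. The potential was trained to match ωB97M-V in def2-TZVPD.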